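`N#CC[N:4]=[N+:6]=[N-:1].CCOC(=O)[C:7]#[CH:8]`

Seeing the two structures, the forecaster thought that N1 and N4 would bond to the two alkyne carbons at once. The step drawn here, read from left to right, is a 1,3-dipolar cycloaddition of an azide to an alkyne. Here partner A is `N#CC[N:4]=[N+:6]=[N-:1]`, which bears N1, N4 and N6, and partner B is `[CH:8]#[C:7]C(=O)OCC`, which bears C7 and C8.

Reading the drawing: N4 carries the cyanomethyl group and stands at one end of the three-nitrogen chain, with N6 in the middle and N1 at the free end. C7 carries the ester group, and C8 is the alkyne carbon with the hydrogen. Two bonds form, N4-C8 and N1-C7. The drawn product is a five-membered ring. In it the ester-bearing C7 is bonded to N1, and the cyanomethyl group stays on N4.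

The forecaster reasoned that the ester and the cyanomethyl group would both pull electron density, and that the filled azide orbital would feed into the alkyne. It expected the largest orbital coefficients on N1 (mistakenly, as an azide's HOMO is largest on the substituted nitrogen, N4) and on C8, and it reasoned that this supposed mismatch would make the drawn pairing of ends the less favoured one. The forecaster concluded that the two forming bonds should differ only slightly in length. The forecaster expected N1-C7 to be the shorter forming bond, since it mistook N1 for the most nucleophilic end of the azide, which is N4, and since C7 would carry the activating ester, though that group in fact makes C8 the electrophilic carbon. It expected N4-C8 to lag slightly, since on that mistaken view N4 should be the less reactive nitrogen.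

The forecaster expected the ester on the alkyne to pull the barrier down somewhat. It expected the substituted azide and the supposedly less favoured pairing to push it back up. The forecaster judged the transition state to be central, since both partners should already be distorted while bond formation would be incomplete.

Now the calculation. What follows is enthalpy at ωB97M-V/def2-TZVP on geometries from B3LYP-D3(BJ)/def2-SVP in the gas phase wherever nothing else is named, with each barrier counted from the complex of the two partners. The path has a single stage, and its saddle point has a single imaginary frequency of 408i cm-1.

How high is the climb? One figure for it is a barrier of 11.4 kcal/mol in electronic energy above the separated molecules at B3LYP-D3(BJ)/def2-SVP in the gas phase. The climb from the complex comes out as a barrier of 20.4 kcal/mol in enthalpy above the complex of the two partners at ωB97M-V/def2-TZVP//B3LYP-D3(BJ)/def2-SVP in the gas phase. The blind forecast of 24.0 kcal/mol for the barrier in enthalpy above the complex of the two partners at ωB97M-V/def2-TZVP//B3LYP-D3(BJ)/def2-SVP in the gas phase was 3.6 kcal/mol too high. Ring closure comes with a -71.6 kcal/mol reaction energy in enthalpy between the minima at the two ends of the path at ωB97M-V/def2-TZVP//B3LYP-D3(BJ)/def2-SVP in the gas phase.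

Next, the cost of reshaping each partner at the saddle point. The electronic distortion energy of partner A at B3LYP-D3(BJ)/def2-SVP in the gas phase, 16.5 kcal/mol, is larger than that of partner B, 6.8 kcal/mol. Set against it stands an electronic interaction energy of -11.8 kcal/mol between the two distorted partners at the transition state at B3LYP-D3(BJ)/def2-SVP in the gas phase. Then the frontier orbitals. The gap from the HOMO of partner A to the LUMO of partner B at B3LYP-D3(BJ)/def2-SVP, 6.5 eV, is larger than the gap from the HOMO of partner B to the LUMO of partner A at B3LYP-D3(BJ)/def2-SVP, 6.2 eV.

On to the geometry of the saddle point. The optimised structure has N4-C8 at 2.10 Å at the transition state. The forecast of 2.25 Å for N4-C8 was 0.15 Å too long, which counts as a hit. The other forming bond is N1-C7 at 2.28 Å. The forecast of 2.15 Å for N1-C7 was 0.13 Å too short, which counts as a hit. But the guess that N1-C7 would be the shorter forming bond, with N4-C8 lagging, does not hold.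

Now the electrons. The charges are IAO charges and the bond orders are of Wiberg's kind, in the IAO basis, at B3LYP-D3(BJ)/def2-SVP. The forming bonds show N4-C8 with a bond order of 0.31 at the transition state and N1-C7 with a bond order of 0.25. The azide chain and the alkyne unit show N4-N6 with a bond order of 1.41, N6-N1 with a bond order of 2.19 and C8-C7 with a bond order of 2.51. Between the partners, partner A has given up 0.04 e of charge at the transition state, and partner B has taken up 0.04 e of charge at the transition state. The two forming bonds come with a synchronicity of 0.88 at the transition state.

How far have the forming bonds come? N4-C8 stands at 24% of its change in bond order at the transition state, and N1-C7 stands at 19% of its change in bond order. On average the two forming bonds stand at 22% of their change in bond order. The blind forecast that the transition state would be central does not hold: the saddle point is early.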